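Two bonds have to be made when `O=C1CC[N+:8](=[CH2:9])[N-:3]1` meets the alkyne `c1coc([C:5]#[CH:2])n1`: one to C9 and one to N3. C9 is the methylene carbon on the positively charged N8, and N3 is the negatively charged ring nitrogen next to the carbonyl group. In the same step C9-N8 drops to a single bond and C5-C2 goes from a triple to a double bond; as drawn, no bond is broken outright.

The alkyne has two different ends. C5 carries the oxazole ring, attached at the ring carbon between oxygen and nitrogen, and C2 carries a hydrogen. Which end goes to C9, and which to N3?

Both answers are open, and each gives its own product. The substituted carbon at carbon path makes C9-C5 and N3-C2 and ends in `O=C1CC[N:8]2[CH2:9][C:5](c3ncco3)=[CH:2][N:3]12`. The substituted carbon at nitrogen path makes C9-C2 and N3-C5 and ends in `O=C1CCN2CC=C(c3ncco3)N12`. Each product holds two five-membered rings that share the nitrogen-nitrogen bond. The drawings separate them only by the place of the oxazole ring on the new ring.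

How close do the reacting atoms stand at each saddle point? The optimised structure of one path has 2.26 Å for C9-C5 and 2.19 Å for N3-C2 at the transition state of the substituted carbon at carbon path. Its rival has 2.09 Å for C9-C2 and 2.55 Å for N3-C5 at the transition state of the substituted carbon at nitrogen path.

How high is each barrier? The level is ωB97M-V/def2-TZVP//B3LYP-D3(BJ)/def2-SVP in the gas phase, the energies are given in electronic energy and a barrier is counted from the separated molecules, unless something else is named. For the two paths, going from the substituted carbon at carbon path to the substituted carbon at nitrogen path raises the barrier in electronic energy above the separated molecules at ωB97M-V/def2-TZVP//B3LYP-D3(BJ)/def2-SVP in the gas phase by 3.6 kcal/mol, from 4.3 kcal/mol to 7.9 kcal/mol.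

That leaves the verdict on the two ways of joining the alkyne to the ring: the substituted carbon at carbon path is favoured over the substituted carbon at nitrogen path, of the paths computed.

What sets the two transition states apart? Begin with the new bonds, and with the terms in which their progress is judged: bond orders are Wiberg bond orders in the IAO basis and charges are IAO charges, at B3LYP-D3(BJ)/def2-SVP. Has either new bond come further than its companion? At the transition state of the substituted carbon at carbon path, C9-C5 and N3-C2 are about equally far along. The same question put to the rival saddle point has this answer: at the transition state of the substituted carbon at nitrogen path, N3-C5 is less advanced than C9-C2.

And where along the way from the separated molecules to the products do these saddle points stand? The transition state is early in both paths.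

Next comes the charge, beginning with the two reacting atoms that the alkyne does not bring. For C9 and N3, the two paths are about the same in the charge on C9 and the charge on N3, all at the transition state. The two alkyne carbons remain. One saddle point carries -0.13 e on C5 at the transition state of the substituted carbon at carbon path and -0.13 e on C2. The other carries -0.21 e on C2 at the transition state of the substituted carbon at nitrogen path and -0.02 e on C5.

The two products are isomers, with the same atoms and the same count of rings. How do they compare in energy? The reaction energy in electronic energy between the separate, relaxed molecules of the two sides at ωB97M-V/def2-TZVP//B3LYP-D3(BJ)/def2-SVP in the gas phase on the substituted carbon at nitrogen path, -59.7 kcal/mol, is higher than that on the substituted carbon at carbon path, -65.6 kcal/mol.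

One question remains, and it concerns the method used for the geometries. How do the two barriers stand when that method supplies the energies as well? The barrier in electronic energy above the separated molecules at B3LYP-D3(BJ)/def2-SVP in the gas phase on the substituted carbon at carbon path, 0.5 kcal/mol, is lower than that on the substituted carbon at nitrogen path, 2.1 kcal/mol.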